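Which bonds have to be made in `CCC[C:7]#[N+:8][S-:2].NC(=O)[CH:3]=[CH2:9]>>CCC[C:7]1=[N:8][S:2][CH2:9][C@@H:3]1C(N)=O`? C7-C3 and S2-C9 form, and no bond between two atoms is lost outright: C3-C9 drops to a single bond, and C7-N8, drawn triple on the reactant side, is drawn double on the product side.

The step drawn here, read from left to right, is a 1,3-dipolar cycloaddition of a nitrile sulfide to an alkene.

What meets on the reactant side? `CCC[C:7]#[N+:8][S-:2]` is the nitrile sulfide: a propyl group on C7, a triple bond from C7 to N8, a formal plus charge on N8, and S2 with a formal minus charge at the end of the chain. `[CH2:9]=[CH:3]C(N)=O` is the alkene, with a carboxamide group and one hydrogen on C3 and two hydrogens on C9.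

What stands on the product side? `CCCC1=NSC[C@@H]1C(N)=O` is a five-membered ring of one sulfur, one nitrogen and three carbons.

What sits at each of the ring atoms? N8 and S2 carry no formal charge. C7 bears the propyl group and is double-bonded to N8. C3 bears one hydrogen and the carboxamide group, and it is a stereocentre, drawn as a single configuration. C9 is a methylene group between S2 and C3.

One set of geometries, optimised at B3LYP-D3(BJ)/def2-SVP, serves both levels; the comparison is of electronic energies in the gas phase; each reaction energy is taken between the separate, relaxed molecules of the two sides. From B3LYP/def2-SVP to B3LYP-D3(BJ)/def2-SVP this step's reaction energy goes from -34.7 kcal/mol to -44.4 kcal/mol: the reaction energy shifts by -9.7 kcal/mol. Among the 792 steps counted for this class, the same change of level shifts the reaction energy by -10.1 kcal/mol in the median, by -11.9 kcal/mol to -8.1 kcal/mol in eight of ten; this step, one of those counted, lies inside that span. On a further step of the class, the estimate of the reaction energy at B3LYP-D3(BJ)/def2-SVP is the value at B3LYP/def2-SVP less 10.1 kcal/mol, allowing 2.0 kcal/mol, as far as that span reaches from the median; what the margin covers is the shift's spread among the counted steps, not the error of either level. This step by the rule: -34.7 kcal/mol less 10.1 kcal/mol comes to -44.8 kcal/mol; the value computed at B3LYP-D3(BJ)/def2-SVP is -44.4 kcal/mol, a gap of 0.4 kcal/mol, inside the margin.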